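Student: One saddle point, several numbers: how high is the barrier of `FC(F)(F)/[CH:3]=[CH:9]/[CH:4]=[CH2:7].O=[N+]([O-])[C:1]1=[CH:8]CCC1>>O=[N+]([O-])[C@:1]12CCC[C@H:8]1[CH2:7][CH:4]=[CH:9][C@@H:3]2C(F)(F)F`?

Tutor: Two bonds have to be made, C7-C8 and C3-C1. C8-C1 drops to a single bond, C7-C4 drops to a single bond, C9-C3 drops to a single bond, and C4-C9 rises to a double bond. C1 carries the nitro group and C3 the trifluoromethyl group, and the new ring runs through C1, C3, C9, C4, C7 and C8, six atoms in all. The step drawn here, read from left to right, is a Diels-Alder reaction. The group on the reacting carbon of the ring sits under the diene's two inner atoms, and the ring that holds the reacting double bond points away from them.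

So what do we call the barrier of this step? Which kind of energy do we quote, which level, which medium, and how high does the saddle point stand in each?

We need one convention to start from. Here it is: what follows is electronic energy at ωB97M-V/def2-TZVP on geometries from B3LYP-D3(BJ)/def2-SVP in the gas phase, with each barrier counted from the separated molecules, wherever nothing else is named. On that footing the step has a barrier that comes to 17.8 kcal/mol in electronic energy above the separated molecules at ωB97M-V/def2-TZVP//B3LYP-D3(BJ)/def2-SVP in the gas phase.

Now let us walk through the kinds of energy. Zero-point energy is the vibrational energy a molecule keeps even in its lowest state. With it included, the step shows a barrier that comes to 19.8 kcal/mol in electronic energy with zero-point energy above the separated molecules at ωB97M-V/def2-TZVP//B3LYP-D3(BJ)/def2-SVP in the gas phase. Enthalpy comes next, and here the step has a barrier that comes to 18.8 kcal/mol in enthalpy above the separated molecules at ωB97M-V/def2-TZVP//B3LYP-D3(BJ)/def2-SVP in the gas phase. Free energy opens with a barrier that comes to 34.5 kcal/mol in free energy (harmonic, 1 atm) above the separated molecules at ωB97M-V/def2-TZVP//B3LYP-D3(BJ)/def2-SVP in the gas phase. Giving the low modes their own treatment brings a barrier that comes to 34.9 kcal/mol in free energy (low modes after Grimme, 1 atm) above the separated molecules at ωB97M-V/def2-TZVP//B3LYP-D3(BJ)/def2-SVP in the gas phase. Moving the standard state brings a barrier that comes to 32.6 kcal/mol in free energy (harmonic, 1 M) above the separated molecules at ωB97M-V/def2-TZVP//B3LYP-D3(BJ)/def2-SVP in the gas phase. Both changes at once bring a barrier that comes to 33.0 kcal/mol in free energy (low modes after Grimme, 1 M) above the separated molecules at ωB97M-V/def2-TZVP//B3LYP-D3(BJ)/def2-SVP in the gas phase.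

Next, keep the geometries and change the method. With the saddle point and the minima on both sides kept as optimised at B3LYP-D3(BJ)/def2-SVP, the barrier in electronic energy above the separated molecules in the gas phase comes to 9.3 kcal/mol at B3LYP-D3(BJ)/def2-SVP, 22.4 kcal/mol at B3LYP/6-31G(d), 13.7 kcal/mol at PBE0-D3(BJ)/def2-TZVP, 13.3 kcal/mol at ωB97X-D/def2-SVP and 17.8 kcal/mol at ωB97M-V/def2-TZVP. Each shift can also be read against the level of the geometries. Taking them one at a time, from B3LYP-D3(BJ)/def2-SVP to B3LYP/6-31G(d)//B3LYP-D3(BJ)/def2-SVP the barrier, counted from the separated molecules, rises by 13.1 kcal/mol; both barriers are in electronic energy in the gas phase. Likewise, from B3LYP-D3(BJ)/def2-SVP to PBE0-D3(BJ)/def2-TZVP//B3LYP-D3(BJ)/def2-SVP the barrier, counted from the separated molecules, rises by 4.4 kcal/mol; both barriers are in electronic energy in the gas phase. And from B3LYP-D3(BJ)/def2-SVP to ωB97X-D/def2-SVP//B3LYP-D3(BJ)/def2-SVP the barrier, counted from the separated molecules, rises by 4.0 kcal/mol; both barriers are in electronic energy in the gas phase.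

Solvent comes last. For acetonitrile, the barrier, counted from the separated molecules, falls by 1.1 kcal/mol on the way from the gas phase into a conductor-like polarizable continuum model of acetonitrile, at B3LYP-D3(BJ)/def2-SVP, in electronic energy. Toluene is treated with two models. In the first, the barrier, counted from the separated molecules, moves by 0.4 kcal/mol on the way from the gas phase into a conductor-like polarizable continuum model of toluene, at B3LYP-D3(BJ)/def2-SVP, in electronic energy: the two values count as about the same. In the second, the barrier, counted from the separated molecules, moves by 0.9 kcal/mol on the way from the gas phase into the SMD (solvation model based on density) continuum model of toluene, at B3LYP-D3(BJ)/def2-SVP, in electronic energy: the two values count as about the same.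

Where does the step lead? The step has a reaction energy of -34.7 kcal/mol in electronic energy between the minima at the two ends of the path at B3LYP-D3(BJ)/def2-SVP in the gas phase. It also has a reaction energy of -38.2 kcal/mol in electronic energy between the minima at the two ends of the path at ωB97M-V/def2-TZVP//B3LYP-D3(BJ)/def2-SVP in the gas phase.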